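`Clc1ccc([C:6]#[N+:7][S-:8])cc1.CS[C:3]#[CH:9]>>CS[c:3]1[c:6](-c2ccc(Cl)cc2)[n:7][s:8][cH:9]1`

`Fc1ccccc1[C:6]#[N+:7][S-:8].CS[C:3]#[CH:9]>>CS[c:3]1[c:6](-c2ccccc2F)[n:7][s:8][cH:9]1`

The pair shown is made of two reactions of a single class: each time, from left to right as drawn, a 1,3-dipolar cycloaddition of a nitrile sulfide to an alkyne.

One change separates the two drawings: the aryl group on C6, which is 4-chlorophenyl in the 4-chlorophenyl member and 2-fluorophenyl in the 2-fluorophenyl member. Left-hand side, in each member: the nitrile sulfide, with C6 triple-bonded to N7, N7 bonded to S8, a formal plus charge on N7 and a formal minus charge on S8. Beside it stands the alkyne, with C3 triple-bonded to C9, a methylsulfanyl group on C3 and a hydrogen on C9. Right-hand side, in each member: one uncharged molecule with a five-membered ring of C3, C6, N7, S8 and C9. Two bonds are new there: C6-C3 forms, and S8-C9 forms. The two triple bonds are gone; C6-N7 and C3-C9 remain as ring bonds. On both sides the aryl group sits directly on C6, an atom whose bonds change. On the right, C3 and N7 are the ring neighbours of C6. The halogens stand further off, on the aryl ring. Chlorine is on the position opposite the carbon bonded to C6, and fluorine is on the position next to that carbon.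

The same structures, those optimised in the gas phase, are used in both media; only the medium changes; the reaction energies stay electronic and at B3LYP-D3(BJ)/def2-SVP; which member has the lower, that is the more negative, reaction energy is said only for differences above 1.0 kcal/mol; either member's reaction energy is a difference between the separate, relaxed molecules of the two sides: right-hand side less left-hand side.

The 4-chlorophenyl member has a reaction energy of -79.4 kcal/mol in the gas phase, the 2-fluorophenyl member one of -78.5 kcal/mol; with a difference of 0.9 kcal/mol no lower member is named.

In a conductor-like polarizable continuum model of acetonitrile, -76.4 kcal/mol is computed as the reaction energy of the 4-chlorophenyl member, -75.3 kcal/mol as that of the 2-fluorophenyl member; the difference comes to 1.1 kcal/mol, and the lower value belongs to the 4-chlorophenyl member.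

The 2-fluorophenyl member's reaction energy less the 4-chlorophenyl member's equals the energy of an exchange on paper, in which the 2-fluorophenyl member's reaction runs forwards and the 4-chlorophenyl member's backwards.

Between the gas phase and the conductor-like model of acetonitrile the shifts in reaction energy are +3.0 kcal/mol for the 4-chlorophenyl member, +3.2 kcal/mol for the 2-fluorophenyl member; that takes the difference from +0.9 kcal/mol to +1.1 kcal/mol: a change of 0.2 kcal/mol.

In this class, where 363 pairs of 281 reactions are counted, this change of medium shifts a reaction energy by 3.5 kcal/mol and the difference within a pair by 0.4 kcal/mol, median sizes; in eight pairs out of ten the difference changes by at most 1.0 kcal/mol; 186 pairs can be ranked in the gas phase, and in the conductor-like model of acetonitrile the ranking is unchanged in 168, reversed in 6 and lost, as too close, in 12; the pairs counted for the class include this pair.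

If a further pair from the class is to be judged, the difference in the gas phase is kept as the estimate in the conductor-like model of acetonitrile, with 1.0 kcal/mol either way covering eight cases out of ten; the ranking is kept in 168 of 186 ranked pairs; single reaction energies are shifted at least twice as much, 3.5 kcal/mol against 0.4 kcal/mol in the median; what is measured is the change of medium, not the error of the continuum model.

Carried over unchanged, this pair's difference would be off by 0.2 kcal/mol, within the 1.0 kcal/mol allowed; no ranking can be given in the gas phase; in the conductor-like model of acetonitrile the 4-chlorophenyl member is the lower.

How often such an estimate holds was counted on some computed cases of the class; for further cases it may hold less often.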